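`[n:2]1([c:6](-[c:1]2[c:5](Cl)nc3c(cccc3)[cH:3]2)[cH:7]c(n1)-c1ccccc1)[C:9](O)=[O:4]`
`C(=[O:12])(N)[c:11]1cc(-c2nc(N)ncc2)[nH:13][c:19]1-[c:14]1[c:18]([Cl:16])ccc[cH:10]1`

The part that moves is a single bond between two aromatic rings: C6-C1 in `[n:2]1([c:6](-[c:1]2[c:5](Cl)nc3c(cccc3)[cH:3]2)[cH:7]c(n1)-c1ccccc1)[C:9](O)=[O:4]`, case A, and C19-C14 in `C(=[O:12])(N)[c:11]1cc(-c2nc(N)ncc2)[nH:13][c:19]1-[c:14]1[c:18]([Cl:16])ccc[cH:10]1`, case B. In each the step is the passage of two linked aromatic rings through a common plane. Case A sets a pyrazole, with a phenyl on the carbon beside its second nitrogen and a carboxylic acid on N2, against a quinoline; case B sets a pyrrole, with a primary amide on C11 and an aminopyrimidine on the carbon beside N13, against a plain benzene ring. Both geometries and energies stem from OrbMol v2 (a neural network potential). I went round each axis before looking at any energy.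

Next to the axis of case A, C5 bears a chlorine, C3 bears a hydrogen, N2 bears an acyl carbon and C7 bears a hydrogen. Around C19-C14 of case B, C18 bears a chlorine, C10 bears a hydrogen, C11 bears an acyl carbon and N13 bears a hydrogen. Laid side by side, the axes carry the same kinds of neighbour: a chlorine and a hydrogen on the six-membered ring, an acyl carbon and a hydrogen on the five-membered ring. What differs at the moving part is the atom holding each group on the five-membered ring: in case A the acyl carbon sits on a ring nitrogen and the hydrogen on a ring carbon, and in case B those roles swap. In case A, C5 also has the quinoline nitrogen as its neighbour.

Now send each molecule through the plane. In the flat form of case A N2 lines up with C3, and C7 with C5. The twist about C6-C1 of case A reads 10° at the saddle, against about 70° at the start and about 70° at the end. Where N2 of case A passes C3, the nearest approach is O4···H3 at 2.00 Å. C9-N2 of case A turns as well on the way. That bond carries the whole acid group with it.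

The route through the plane in case B pairs the edges in the same sense. At the transition state C11 of case B faces C10 and N13 faces C18. The twist of one ring against the other of case B is about 55° at the start, 2° in the transition state and about 50° at the end. The torsion angle C11-C19-C14-C18 of case B measures -177° at the saddle. On the edge where C11 of case B faces C10, the closest contact at the saddle point is O12···H10 at 2.05 Å. Where N13 of case B passes C18, H13···Cl16 closes to 2.17 Å in the transition structure. Those contacts sit on opposite edges of the pair of rings. Then read the bond angle at the joint and the joint itself. The angle C19-C14-C18 of case B goes from 122° at the start to 127° in the transition structure and to 123° at the end. At the start C19-C14 of case B is 1.48 Å, at the saddle point 1.48 Å, at the end 1.47 Å.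

Now the energies. Gas-phase electronic energy is meant, counted from the first minimum. The computation yields a climb of 12.9 kcal/mol to the saddle point for case A and a saddle point 4.3 kcal/mol above the start for case B. Each barrier comes from one starting conformer only. The end of case A lies at 0.0 kcal/mol against the start, which counts as level. The end minus the start of case B is 0.2 kcal/mol, too little to call one the lower. From case B to case A the barrier goes up by 8.6 kcal/mol. Look again at both drawings: a fused ring, a phenyl and an acid stand in case A, an aminopyrimidine and a primary amide in case B. These molecules differ in more than the groups next to the axis. The route here is the one with the acyl side passing the hydrogen side. Each molecule has one located saddle point here, and more may exist. One note on the method, for when you cite these values. The potential was built to copy ωB97M-V in def2-TZVPD.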